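Student: Can you take me through this step, `O=C1CC[N+:2](=[CH2:9])[N-:7]1.CC(=O)N[CH:8]=[CH2:6]>>CC(=O)N[C@H:8]1[CH2:9][N:2]2CCC(=O)[N:7]2[CH2:6]1`, from the structures onward?

Tutor: Start with the bonds. Two have to be made, C9-C8 and N7-C6, and nothing is drawn as breaking outright. C9-N2 drops to a single bond, and C8-C6 drops to a single bond.

Now read the labels in the two partners. In `O=C1CC[N+:2](=[CH2:9])[N-:7]1`, N2 carries the positive formal charge and is double-bonded to the methylene carbon C9, while N7 carries the negative formal charge, stands next to N2 in the ring and is bonded to the carbonyl carbon as well. In `CC(=O)N[CH:8]=[CH2:6]`, C8 bears the acetamido group through its nitrogen and is double-bonded to the terminal carbon C6. So the chain C9, N2, N7 has two ends, and each end takes one alkene carbon: C9 goes to the carbon with the acetamido group, N7 to the terminal one.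

The product, `CC(=O)N[C@H:8]1[CH2:9][N:2]2CCC(=O)[N:7]2[CH2:6]1`, has two five-membered rings that share a nitrogen-nitrogen bond. C9 is now a ring methylene between C8 and N2, and C6 a ring methylene between C8 and N7. The formal charges on N2 and N7 are gone, and both nitrogens are neutral. Nothing else in either molecule is drawn as changing.

The step drawn here, read from left to right, is a 1,3-dipolar cycloaddition of an azomethine imine to an alkene.

The path in the calculation runs through the exo transition state.

Two conventions come next. Unless the sentence names something else, read every energy as electronic energy at B3LYP-D3(BJ)/def2-SVP in the gas phase and every barrier as measured from the complex of the two partners. Charges are IAO charges and bond orders are Wiberg bond orders in the IAO basis.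

Keep your eye on the pair C9 and C8 and the pair N7 and C6. Once 24% of the stretch of the path in which the bonds change lies behind, the electronic energy at B3LYP-D3(BJ)/def2-SVP in the gas phase has come to 18.1 kcal/mol above the complex of the two partners; C9-C8 measures 2.48 Å (bond order 0.12), N7-C6 measures 2.42 Å (0.12).

Where does the transition state lie? The transition state comes at 50% of the stretch of the path in which the bonds change. The climb to that saddle point comes out as a barrier of 24.0 kcal/mol in electronic energy above the complex of the two partners at B3LYP-D3(BJ)/def2-SVP in the gas phase. The same saddle point carries a barrier of 24.6 kcal/mol in electronic energy above the complex of the two partners at ωB97M-V/def2-TZVP//B3LYP-D3(BJ)/def2-SVP in the gas phase. Along the path the bonds change in one stage.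

Is this transition state early, central or late? Early or late is judged here by the bond orders: on average the two forming bonds have come 40% of their way at the transition state (early under 40%, late over 60%), which makes it central; the place on the way, in per cent of the stretch, is a second measure.

Now return to C9-C8 and N7-C6. Once 76% of the stretch of the path in which the bonds change lies behind, the electronic energy at B3LYP-D3(BJ)/def2-SVP in the gas phase has come to 10.8 kcal/mol above the complex of the two partners; C9-C8 measures 1.76 Å (bond order 0.82), N7-C6 measures 1.89 Å (0.71). At 76% of that stretch the path is not yet at its end: the energy there lies 32.2 kcal/mol above the minimum at the product end of the path. The step has a reaction energy of -21.4 kcal/mol in electronic energy between the minima at the two ends of the path at B3LYP-D3(BJ)/def2-SVP in the gas phase.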